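The forecaster could see the drawn structures, the bonds that change, the level and the medium. It could see no number of the calculation. I begin where it began, with the step as drawn: `[C@H:4]1(CO)[C@@H:2](C[C@@H](O1)c1n[nH]c2c1ncnc2SC)[O:5][C:9](=[O:1])C>>c12c(ncnc2SC)c(n[nH]1)[C@H]1C[CH:2]=[C:4](O1)CO.[C:9](=[O:5])(C)[OH:1]`. Read left to right, the step is a loss of acetic acid from an acetate.

I read the labels. C2 carries the acetate through O5. C9 is the carbonyl carbon of the acetate and O1 is its carbonyl oxygen. C4 is bonded to C2 and carries H4, the hydroxymethyl group and the ring oxygen. The drawn ring has five atoms, one of them oxygen. O1-H4 forms. C2-O5 and C4-H4 break. C9-O1 becomes single. O5-C9 becomes a double bond. C2-C4 gains double-bond character.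

The forecaster reasoned from these structures alone. The forecaster pictured a cyclic transition state. It reasoned that O1 would take H4 from C4 while C2-O5 would break. It judged a secondary C2 to be favourable. The forecaster argued that the ring oxygen would have mixed effects. It expected an inductive pull from that oxygen to be mildly unfavourable. It also expected that oxygen to support the forming double bond and to make H4 easier to remove. The hydroxymethyl group should add a small inductive drag. The distant heteroaromatic group should matter little. The forecaster concluded that these effects would largely cancel. It expected a barrier slightly below that of a simple secondary acetate. For the geometry it expected the proton in flight near the middle of its transfer. It reasoned that a basic carbonyl oxygen would pull that proton from carbon. The forecaster guessed a length for each of C4-H4 and O1-H4.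

I turn to the calculation. Both geometries and energies stem from a neural network potential named OrbMol v2. The potential approximates ωB97M-V in def2-TZVPD. Electronic energies were corrected by a small network trained on similar steps at the potential's target DFT level. The scale is gas-phase electronic energy, from the minimum on the reactant side.

How large is the barrier? The computation shows a barrier that comes to 55.5 kcal/mol. The blind forecast of 44.0 kcal/mol for the barrier turned out 11.5 kcal/mol too low. Next comes a 1.3 kcal/mol reaction energy from start to end of the path, with the products together as one complex. The barrier belongs to one initial conformer.

Now the geometry. The reactant shows C2-O5 of length 1.44 Å in the path's first minimum and C4-H4 at 1.09 Å in the path's first minimum. In the product I find O1-H4 of length 0.99 Å at the end of the path.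

Next I ask about the carbon-oxygen bond that breaks. I read C2-O5 at 2.03 Å in the transition state. Bond orders are of Wiberg's kind, computed with GFN2-xTB. Beside that length I set C2-O5 with a bond order of 0.28 at the saddle point. Between the two ring carbons I have C2-C4 with a bond order of 1.34. The acetate carbon shows C9-O1 with a bond order of 1.42 and O5-C9 with a bond order of 1.49. At the moving hydrogen I see C4-H4 with a bond order of 0.45 and O1-H4 with a bond order of 0.34.

Two lengths remain, both at the moving hydrogen. On the carbon side I read C4-H4 at 1.31 Å in the transition structure. The guess of 1.32 Å for C4-H4 ended up 0.01 Å too long. On the oxygen side the computed structure shows O1-H4 at 1.35 Å at the saddle point. The forecast of 1.30 Å for O1-H4 proved 0.05 Å too short. Zero-point energy is left out of the electronic energies, while a hydrogen moves in this step. The drawing leaves out a hydrogen bond from the former H4 to a hydroxyl oxygen, present at the end.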